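Trace the step `CO/[CH:5]=[CH:4]/[CH2:7][B:8](OC)OC.FC[CH:6]=[O:9]>>CO[C@@H:5]([CH:4]=[CH2:7])[C@H:6](CF)[O:9][B:8](OC)OC` from the reactant end of its path to the product end, stating where the transition state lies, how high the barrier is and how the bonds change relative to one another.

At the reactant end stand the two partners, `CO/[CH:5]=[CH:4]/[CH2:7][B:8](OC)OC` and `FC[CH:6]=[O:9]`, with every bond as drawn. In the first partner, C5 carries a methoxy group and is double-bonded to C4; C4 is bonded to C7, a methylene carbon, and C7 is bonded to B8, which bears two methoxy groups of its own. In the second partner, C6 is double-bonded to O9 and carries a fluoromethyl group. The step drawn here, read from left to right, is an allylboration of an aldehyde.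

The product as drawn is `CO[C@@H:5]([CH:4]=[CH2:7])[C@H:6](CF)[O:9][B:8](OC)OC`. There C5 holds its methoxy group and is bonded to C6, C4 and C7 make up a vinyl group on C5, and O9 links C6 to B8, which keeps its two methoxy groups. Two bonds form, C5-C6 and B8-O9, and one breaks, C7-B8. C4-C7 rises to a double bond. C5-C4 drops to a single bond, and so does O9-C6. Counting round from C5 through C4, C7, B8 and O9 to C6 gives the ring of the reacting atoms, six atoms in all, and at the transition state that ring is a chair.

What follows is electronic energy at B3LYP-D3(BJ)/def2-SVP in the gas phase wherever nothing else is named, with each barrier counted from the complex of the two partners. For the bonds, by bond order is meant the Wiberg bond order in the IAO basis, by charge the IAO charge.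

On the climb, look at C5 and C6, at B8 and O9, and at C7. At 51% of the stretch of the path in which the bonds change the electronic energy at B3LYP-D3(BJ)/def2-SVP in the gas phase is 12.6 kcal/mol above the complex of the two partners, with C5-C6 at 2.23 Å (bond order 0.29), B8-O9 at 1.57 Å (0.67), C7-B8 at 1.73 Å (0.69).

Where does the transition state lie? The transition state lies at 56% of the stretch of the path in which the bonds change. Judged by how far the bond changes have come, the transition state is central. How high is the barrier? The calculation gives a 12.9 kcal/mol barrier in electronic energy above the complex of the two partners at B3LYP-D3(BJ)/def2-SVP in the gas phase. Beside it stands a 17.5 kcal/mol barrier in electronic energy above the complex of the two partners at ωB97M-V/def2-TZVP//B3LYP-D3(BJ)/def2-SVP in the gas phase.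

Which of the two new bonds has come further at the transition state? At the transition state, C5-C6 is less advanced than B8-O9. And how do B8-O9 and C7-B8 stand there? B8-O9 is further along than C7-B8 at the transition state.

Do the bonds change together or one after the other? Along the path C7-B8 lags behind B8-O9. The path runs in two stages through a single transition state, with no minimum between them. At what point of the path is each bond halfway? B8-O9 is half changed at 41% of the stretch of the path in which the bonds change; C5-C6 is half changed at 61% of that stretch; C7-B8 is half changed at 64% of that stretch.

Beyond the transition state, look again at C7 and B8. At 99% of the stretch of the path in which the bonds change the electronic energy at B3LYP-D3(BJ)/def2-SVP in the gas phase is 12.4 kcal/mol below the complex of the two partners, with C5-C6 at 1.59 Å (bond order 0.91), B8-O9 at 1.39 Å (1.06), C7-B8 at 2.42 Å (0.09). At 99% of that stretch the path is not yet at its end: the energy there lies 13.5 kcal/mol above the minimum at the product end of the path. The step has a -25.9 kcal/mol reaction energy in electronic energy between the minima at the two ends of the path at B3LYP-D3(BJ)/def2-SVP in the gas phase.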